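What barrier and what transition state belong to the step `C/[N:8]=[C:4](C)/[CH:2]=[C:7](/c1ccccc1Cl)[CH3:3]>>C[NH:8]/[C:4](C)=[CH:2]\[C:7](c1ccccc1Cl)=[CH2:3]`?

The forecaster pictured the chain C3, C7, C2, C4, N8 closing on itself around the moving H3. The step drawn here, read from left to right, is a [1,5] sigmatropic shift of hydrogen from a methyl group, cis to the imine carbon and facing the lone pair of nitrogen, to the nitrogen of a 1-azadiene, giving a dienamine. The drawn structures give the bookkeeping. In the reactant, C3 is a methyl carbon on C7, which also carries the chlorophenyl group and is double-bonded to C2; C2 is joined to C4, which carries a methyl group and is double-bonded to N8, and N8 carries the other methyl group. H3-C3 breaks and H3-N8 forms. C3-C7 rises to a double bond and C2-C4 rises to a double bond, while C7-C2 drops to a single bond and C4-N8 drops to a single bond. The product has a methylene end at C3 and the former H3 on N8.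

The forecaster reasoned that the cost would lie in stretching H3-C3 while the pi system reorganized. The forecaster thought the accepting nitrogen would help because its developing bond to hydrogen should be short and strong. It reasoned that the basic imine nitrogen would accommodate the partial positive character of the moving hydrogen. The chlorophenyl group on C7 was thought to stabilize the delocalized transition state somewhat. The forecaster inferred a single value for the barrier from these points. The forecaster judged reactant and product to be close in energy, with the product gaining conjugation and losing the strong carbon-nitrogen double bond. It concluded that the step would be roughly thermoneutral and that the transition state should sit near the middle of the path. The forecaster expected H3-N8 to be shorter than H3-C3 at the transition state because bonds from nitrogen to hydrogen should be intrinsically shorter. The forecaster concluded that the geometry should be symmetric in bond-order terms and that the position would be central.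

For the calculation, here the level is ωB97M-V/def2-TZVP//B3LYP-D3(BJ)/def2-SVP in the gas phase, energies are told in electronic energy and a barrier is measured from the minimum at the reactant end of the path, save where something else is named. How high is the climb? Keeping the structures of the saddle point and of the minima on both sides as B3LYP-D3(BJ)/def2-SVP gave them, the barrier in electronic energy above the minimum at the reactant end of the path in the gas phase is 21.7 kcal/mol at B3LYP-D3(BJ)/def2-SVP, 25.3 kcal/mol at B3LYP-D3(BJ)/6-31G(d), 25.3 kcal/mol at M06-2X/6-311+G(d,p), 19.8 kcal/mol at PBE0-D3(BJ)/def2-SVP and 26.1 kcal/mol at ωB97M-V/def2-TZVP. The blind forecast of 31.0 kcal/mol for the barrier in electronic energy above the minimum at the reactant end of the path at ωB97M-V/def2-TZVP//B3LYP-D3(BJ)/def2-SVP in the gas phase proved 4.9 kcal/mol too high. The step carries a 0.2 kcal/mol reaction energy at ωB97M-V/def2-TZVP//B3LYP-D3(BJ)/def2-SVP in the gas phase, in electronic energy, between the minima at the two ends of the path.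

How long are the two bonds to H3? The breaking bond has H3-C3 at 1.10 Å at the reactant end of the path and H3-C3 at 1.38 Å at the transition state. The forecast of 1.40 Å for H3-C3 proved 0.02 Å too long, which counts as a hit. The forming bond reaches H3-N8 at 1.02 Å at the product end of the path, and the optimised structure of the transition state has H3-N8 at 1.32 Å at the transition state. The forecast of 1.30 Å for H3-N8 proved 0.02 Å too short, which counts as a hit.

How far have the bonds come? Charges are IAO charges and bond orders are Wiberg bond orders in the IAO basis, at B3LYP-D3(BJ)/def2-SVP. The two bonds to H3 show an H3-N8 bond order of 0.44 at the transition state and an H3-C3 bond order of 0.45. Along the chain stand a C3-C7 bond order of 1.29 and a C2-C4 bond order of 1.29. Beside them come a C7-C2 bond order of 1.46 and a C4-N8 bond order of 1.52. H3-N8 has covered 49% of the way to its product bond order, and H3-C3 has covered 52% of the way to its product bond order. On average the two forming and breaking bonds stand at 51% of their change in bond order, with a synchronicity of 0.97 at the transition state. H3-C3 and H3-N8 are about equally far along at the transition state. The path runs in one stage. As for the look of the transition state, the blind forecast that the transition state would be central holds: the saddle point is central.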